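`C[N-:1][N+:5]#[C:7]C(F)(F)F.N#CC[CH:2]=[CH2:3]`

Bonds to make: C7-C3 and N1-C2, in the reaction `C[N-:1][N+:5]#[C:7]C(F)(F)F.N#CC[CH:2]=[CH2:3]>>C[N:1]1[N:5]=[C:7](C(F)(F)F)[CH2:3][C@H:2]1CC#N`; bonds to break outright: none.

The step drawn here, read from left to right, is a 1,3-dipolar cycloaddition of a nitrile imine to an alkene.

Start with the nitrile imine. N1 carries a methyl group and the formal negative charge. It is bonded to N5, which carries the formal positive charge, and N5 is joined by a triple bond to C7. C7 bears the trifluoromethyl group. The reacting chain of this molecule is therefore N1, N5, C7, with N1 and C7 as its two ends.

Now the alkene, which is a terminal one. C3 is its bare methylene end, with two hydrogens. C2 is the inner carbon, with one hydrogen and a cyanomethyl group, a methylene carrying the cyano group. That cyano group is outside the reacting atoms and stays as drawn.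

Two bonds form, each joining one end of the chain to one alkene carbon: C7-C3 is a new bond and N1-C2 is a new bond. In the same step C7-N5 drops to a double bond and C3-C2 drops to a single bond. N1-N5 is drawn as a single bond on both sides of the arrow.

New in the product is a five-membered ring of N1, N5, C7, C3 and C2, with no formal charges left. Its one double bond is C7-N5, C7 keeps the trifluoromethyl group, N1 keeps the methyl group, and C2, bearing hydrogen and the cyanomethyl group, is drawn as a stereocentre.

Electronic energies in the gas phase, barriers from the complex of the two partners; both levels on geometries from B3LYP-D3(BJ)/def2-SVP. From the separated molecules this step's barrier at B3LYP-D3(BJ)/def2-SVP reads 0.3 kcal/mol; they first bind to a complex 7.1 kcal/mol below them, and from that complex the barriers here are counted. One caution: in a basis of this size each partner borrows the other's basis functions once the two are close, which lowers the complex and the transition state by a few kcal/mol against the separated molecules (basis-set superposition). This step's barrier is 7.4 kcal/mol at B3LYP-D3(BJ)/def2-SVP and 10.8 kcal/mol at ωB97M-V/def2-TZVP: it moves by +3.4 kcal/mol. Eight of ten of the 285 steps of its class computed alike show a move between +0.5 kcal/mol and +3.1 kcal/mol, with a median of +1.8 kcal/mol: this step lies over the upper end of that span. For a next step of this class computed alike: add the class's median to the barrier at B3LYP-D3(BJ)/def2-SVP and allow for 1.3 kcal/mol: in eight of ten or more of these steps the sum lay that near the barrier at ωB97M-V/def2-TZVP. For this step the sum did not come within the allowance: 9.2 kcal/mol, 1.6 kcal/mol from its barrier at ωB97M-V/def2-TZVP; without the median added the miss is 3.4 kcal/mol; this step is one of the 285 steps counted.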